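`CS(=O)(=O)[N:6]=[N+:4]=[N-:8].CS[C:9]#[C:2]C`

Both reactions share one partner, the sulfonyl azide `CS(=O)(=O)N=[N+]=[N-]`, and both alkynes carry a methyl group on the same carbon, C2. The reaction of the methylthio member, as drawn, is `CS(=O)(=O)[N:6]=[N+:4]=[N-:8].CS[C:9]#[C:2]C>>CS[c:9]1[n:8][n:4][n:6](S(C)(=O)=O)[c:2]1C`. Two new bonds form: N6, the nitrogen bearing the sulfonyl group, bonds to C2, and N8, the terminal nitrogen, bonds to C9. The product holds a five-membered ring of three nitrogens and two carbons.

What has been changed? Only the group on C9. The methylthio member uses `C[C:2]#[C:9]SC`, where sulfur is bonded to C9, and the ethyl member uses `C[C:2]#[C:9]CC`, where a methylene carbon is bonded to C9. The change therefore sits directly on an atom that gains a bond. This leaves three questions open. How high is each barrier? What happens at the bond on C9? What happens at the bond on the unchanged alkyne carbon?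

The barrier comes next. Unless something else is named, barriers are counted from the separated molecules and given in electronic energy, in the gas phase, at ωB97M-V/def2-TZVP//B3LYP-D3(BJ)/def2-SVP. In the calculation, going from the ethyl member to the methylthio member raises the barrier in electronic energy above the separated molecules at ωB97M-V/def2-TZVP//B3LYP-D3(BJ)/def2-SVP in the gas phase by 1.4 kcal/mol, from 19.1 kcal/mol to 20.5 kcal/mol.

Now each transition state, bond by bond. The varied group stands on C9. The bond to ask about is N8-C9, and here N8-C9 at the transition state of the ethyl member, 2.11 Å, is shorter than that bond at the transition state of the methylthio member, 2.19 Å.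

C2 carries its methyl group in both members. How long is N6-C2? At this bond, N6-C2 at the transition state of the methylthio member, 2.27 Å, is shorter than that bond at the transition state of the ethyl member, 2.31 Å.

How do the two distances stand within each member? N8-C9 at the transition state of the methylthio member, 2.19 Å, is shorter than N6-C2, 2.27 Å. For the other alkyne, N8-C9 at the transition state of the ethyl member, 2.11 Å, is shorter than N6-C2, 2.31 Å.

Distances alone leave the bonding open. By bond order is meant the Wiberg bond order in the IAO basis, at B3LYP-D3(BJ)/def2-SVP. How far have the forming bonds come? On this question, the mean share of their change in bond order that the two forming bonds have made at the transition state of the ethyl member, 21%, and that at the transition state of the methylthio member, 21%, are about the same. As for the place of the saddle point on the path, the transition state is early in both members.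

How evenly do the two bonds change? The optimised structures give this answer: the synchronicity at the transition state of the ethyl member, 0.82, is smaller than that at the transition state of the methylthio member, 0.89.

Where does the step end? The products are `CS[c:9]1[n:8][n:4][n:6](S(C)(=O)=O)[c:2]1C` and `CC[c:9]1[n:8][n:4][n:6](S(C)(=O)=O)[c:2]1C`, each with its varied group still on C9. For these two rings, the reaction energy in electronic energy between the separate, relaxed molecules of the two sides at ωB97M-V/def2-TZVP//B3LYP-D3(BJ)/def2-SVP in the gas phase for the ethyl member, -65.3 kcal/mol, and that for the methylthio member, -64.7 kcal/mol, are about the same.

The barriers also have a second reading, taken with the method that produced the geometries: the barrier in electronic energy above the separated molecules at B3LYP-D3(BJ)/def2-SVP in the gas phase for the ethyl member, 12.9 kcal/mol, and that for the methylthio member, 13.8 kcal/mol, are about the same.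

Does the barrier go along with the N8-C9 distance at the transition state?

In this pair the lower barrier in electronic energy above the separated molecules at ωB97M-V/def2-TZVP//B3LYP-D3(BJ)/def2-SVP in the gas phase goes with the shorter N8-C9 distance at the transition state.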